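Start with what you can read off the drawing: `CC[C@@H]1[C@@H]([N+](=O)[O-])[C@:3]2(C)[N:2]=[N:8][C@H:7]1[N:4]=[N:9]2>>CC[C@@H]1[C@@H]([N+](=O)[O-])[C:3](C)=[N:2][N:8]=[CH:7]1.[N:4]#[N:9]`. C3 carries a methyl group, and the carbon next to it in the ring carries the nitro group. C7 carries a hydrogen, and the carbon next to it in the ring carries the ethyl group. C3 and C7 are the two bridgeheads, joined by three bridges of two atoms each: one bridge is N2 and N8, one is N4 and N9, and the third holds those two substituted carbons.

The step drawn here, read from left to right, is a retro-Diels-Alder loss of dinitrogen from the bicyclic adduct of an azine and an alkene.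

What has to change? C3-N9 and N4-C7 break, and N4 and N9 leave as dinitrogen, with N9-N4 ending as a triple bond. In the ring that remains, which has six atoms, C3-N2 rises to a double bond, C7-N8 rises to a double bond, and N8-N2 drops to a single bond.

The saddle point and the minima on both sides of it were optimised at B3LYP-D3(BJ)/def2-SVP. Every other level you meet today is a single point on those geometries. So two questions are open. How high is the barrier to this step, and how far does that number differ from level to level?

What follows is electronic energy at B3LYP-D3(BJ)/def2-SVP in the gas phase wherever nothing else is named, with each barrier counted from the reactant at its lowest located minimum.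

Begin with the level whose name differs only in the basis set. Going from B3LYP-D3(BJ)/def2-SVP to B3LYP-D3(BJ)/6-31G(d)//B3LYP-D3(BJ)/def2-SVP, in electronic energy in the gas phase, moves the barrier, counted from the reactant at its lowest located minimum, by 0.1 kcal/mol, which counts as about the same. Now take the level whose name carries another functional, with the basis set unchanged. Going from B3LYP-D3(BJ)/def2-SVP to ωB97X-D/def2-SVP//B3LYP-D3(BJ)/def2-SVP, in electronic energy in the gas phase, raises the barrier, counted from the reactant at its lowest located minimum, by 4.4 kcal/mol.

And the barriers themselves? On the geometries optimised at B3LYP-D3(BJ)/def2-SVP, the saddle point's and those of the minima on both sides, the barrier in electronic energy above the reactant at its lowest located minimum in the gas phase comes to 8.8 kcal/mol at B3LYP-D3(BJ)/def2-SVP, 8.7 kcal/mol at B3LYP-D3(BJ)/6-31G(d) and 13.2 kcal/mol at ωB97X-D/def2-SVP.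

Now look at the two ends of the step, the bicycle on one side and the ring plus dinitrogen on the other. What separates them? The step comes with a reaction energy of -33.3 kcal/mol in electronic energy between the separate, relaxed molecules of the two sides at B3LYP-D3(BJ)/def2-SVP in the gas phase. Next comes a reaction energy of -31.5 kcal/mol in electronic energy between the separate, relaxed molecules of the two sides at B3LYP-D3(BJ)/6-31G(d)//B3LYP-D3(BJ)/def2-SVP in the gas phase. The last entry for you is a reaction energy of -32.1 kcal/mol in electronic energy between the separate, relaxed molecules of the two sides at ωB97X-D/def2-SVP//B3LYP-D3(BJ)/def2-SVP in the gas phase.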